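The 3,5-difluorophenyl member: `CC[C@@:3]1(c2cc(F)cc(F)c2)[CH2:2][C:4](=O)[O:7]1>>CC[C:3](c1cc(F)cc(F)c1)=[O:7].O=[C:4]=[CH2:2]`. The 4-fluorophenyl member: `CC[C@@:3]1(c2ccc(F)cc2)[CH2:2][C:4](=O)[O:7]1>>CC[C:3](c1ccc(F)cc1)=[O:7].O=[C:4]=[CH2:2]`. Each of the two reactions drawn here, read from left to right, is a [2+2] cycloreversion of a beta-lactone to a ketene and a carbonyl compound.

The single change between the two structures is the aryl group on C3: the 3,5-difluorophenyl member carries a phenyl ring with a fluorine atom at each of the two meta positions, and the 4-fluorophenyl member carries a phenyl ring with one fluorine atom at the para position. The remaining atoms are common to both. Each reactant is a beta-lactone, a four-membered ring made up of C2, C3, C4 and O7. C3 bears the aryl group and an ethyl group in addition to its ring bonds to C2 and O7. C2 is a methylene carbon between C3 and C4. C4 is the lactone carbonyl carbon, joined to C2, O7 and an exocyclic oxygen atom. Two ring bonds break, C2-C3 and O7-C4, and they stand opposite each other in the ring. The other two ring bonds remain: C2-C4 rises to a double bond, and C3-O7 rises to a double bond. The changed group sits directly on C3, an atom that loses a bond, and its fluorine atoms stand on the aromatic ring, away from the reacting atoms. Each reaction gives two products. C3 and O7 become the carbonyl group of an aryl ethyl ketone, which keeps the changed group. C2, C4 and the exocyclic oxygen atom become ketene, the same molecule for both members.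

Electronic energy and the gas phase hold for every barrier here; one set of geometries, from B3LYP-D3(BJ)/def2-SVP, serves both levels; at 1.0 kcal/mol or less a gap counts as too close to call; either member's barrier starts from the reactant at its lowest located minimum. At M06-2X/def2-TZVP one finds a barrier of 54.5 kcal/mol for the 3,5-difluorophenyl member and of 52.8 kcal/mol for the 4-fluorophenyl member: the 4-fluorophenyl member has the lower one, by 1.7 kcal/mol. The barriers at ωB97M-V/def2-TZVP are 55.7 kcal/mol for the 3,5-difluorophenyl member and 54.3 kcal/mol for the 4-fluorophenyl member, a gap of 1.4 kcal/mol with the 4-fluorophenyl member as the lower. From M06-2X/def2-TZVP to ωB97M-V/def2-TZVP the 3,5-difluorophenyl member's barrier moves by +1.2 kcal/mol and the 4-fluorophenyl member's by +1.5 kcal/mol; the gap between the two, counted as the 4-fluorophenyl member's barrier less the 3,5-difluorophenyl member's, changes from -1.7 kcal/mol to -1.4 kcal/mol, by 0.3 kcal/mol. Taking the counted pairs of the class together, 170 pairs of 138 reactions, a gap moves by 0.5 kcal/mol in the median where a barrier moves by 0.6 kcal/mol (sizes alone), and by 0.9 kcal/mol or less in eight pairs of ten; among the 134 pairs with a called gap at M06-2X/def2-TZVP the order is the same at ωB97M-V/def2-TZVP for 115, the other way round for none and too close to call for 19; this pair is among those counted. As for a further pair of this class, the estimate of the gap at ωB97M-V/def2-TZVP is the gap at M06-2X/def2-TZVP, to within 0.9 kcal/mol in eight cases of ten; against a gap's 0.5 kcal/mol, a barrier's own median move is 0.6 kcal/mol: more, but not twice as much; these numbers leave aside how near either level comes to the truth. With 0.3 kcal/mol, the move of this pair's gap lies within the 0.9 kcal/mol that eight of ten keep; the pair's order holds: the 4-fluorophenyl member has the lower barrier at M06-2X/def2-TZVP and at ωB97M-V/def2-TZVP.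

How often such an estimate holds was counted on some computed cases of the class; for further cases it may hold less often.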